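`CC(=O)c1ccc([C@:6]2(C)[CH2:3][C:1](=O)[O:4]2)cc1`

C3-C1 and C6-O4 are the two bonds that break in `CC(=O)c1ccc([C@:6]2(C)[CH2:3][C:1](=O)[O:4]2)cc1>>CC(=O)c1ccc([C:6](C)=[CH2:3])cc1.O=[C:1]=[O:4]`. The step drawn here, read from left to right, is a loss of carbon dioxide from a beta-lactone ([2+2] cycloreversion to an alkene). The reactant `CC(=O)c1ccc([C@:6]2(C)[CH2:3][C:1](=O)[O:4]2)cc1` is built on a four-membered ring of C6, C3, C1 and O4. C1 is the carbonyl carbon of the lactone: besides its ring bonds to C3 and O4, it carries a doubly bonded oxygen outside the ring. C3 is a methylene carbon with two hydrogens, and it links C1 to C6. O4 closes the ring between C1 and C6. The two remaining ring bonds, C3-C6 and O4-C1, are drawn single in the reactant. C6 carries a methyl group and a benzene ring, and it is the stereocentre of the reactant. That benzene ring has an acetyl group para to C6. No atom on either side of the reaction bears a formal charge. One molecule on the left gives two separate molecules on the right. The alkene `[CH2:3]=[C:6](C)c1ccc(C(C)=O)cc1` contains C6 and C3: C3-C6 rises to a double bond, with C3 as its methylene end. C6 is now bonded to C3, the methyl carbon and a carbon of the benzene ring, and its stereocentre is gone. In this alkene, the double bond is attached directly to the benzene ring. The other product, carbon dioxide `O=[C:1]=[O:4]`, contains C1 and O4: O4-C1 rises to a double bond, and C1 stands between two doubly bonded oxygens. One set of geometries, optimised at B3LYP-D3(BJ)/def2-SVP, serves both levels; by reaction energy is meant the difference between the separate, relaxed molecules of the two sides; electronic energies in the gas phase are used throughout. This step's reaction energy reads -8.7 kcal/mol at B3LYP-D3(BJ)/def2-SVP and -14.3 kcal/mol at B3LYP-D3(BJ)/def2-TZVP; that is a shift of -5.6 kcal/mol. In this class, with 172 steps counted, the median shift is -6.0 kcal/mol, with eight of ten between -6.7 kcal/mol and -5.1 kcal/mol; this step is among those counted and lies inside that span. As to a further step of the class, the class's rule gives its reaction energy at B3LYP-D3(BJ)/def2-TZVP as the one at B3LYP-D3(BJ)/def2-SVP less 6.0 kcal/mol; the margin is 0.9 kcal/mol (how far the span above reaches from its median); it is the shift's spread that the margin measures: how near either level comes to the true value is another matter. On this step: -8.7 kcal/mol less 6.0 kcal/mol gives -14.7 kcal/mol; the calculation at B3LYP-D3(BJ)/def2-TZVP has -14.3 kcal/mol; the difference, 0.4 kcal/mol, is inside the margin.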